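In the reactant `C[Se@@](=O)CCc1ccc(OC(F)(F)F)cc1`, the selenium atom bears a methyl group, a doubly bonded oxygen and a two-carbon chain that ends in a benzene ring, and that ring carries a trifluoromethoxy group para to the chain. The reaction as drawn, with its reacting atoms labelled, is `C[Se@@:6](=[O:3])[CH2:9][CH2:1]c1ccc(OC(F)(F)F)cc1>>C[Se:6][OH:3].FC(F)(F)Oc1ccc([CH:1]=[CH2:9])cc1`. As drawn, from left to right, this step is a selenoxide syn elimination. The labels place the reacting atoms along the chain. Se6 carries O3, the methyl group and the methylene carbon C9, and its configuration is specified in the drawing. C9 bears two hydrogens and is bonded to Se6 and to C1. C1 is the neighbouring methylene carbon: it bears the benzene ring and two hydrogens, one of which is named H1. Both chain carbons are saturated as drawn. Counted along the bonds of the molecule, O3 and H1 are four bonds apart, with Se6, C9 and C1 between them. The oxygen of the trifluoromethoxy group is a separate atom and carries no label. One bond forms in this step, H1-O3, and two break, H1-C1 and C9-Se6. C1-C9 rises to a double bond, and Se6-O3 drops to a single bond. One molecule thus gives two. In `C[Se:6][OH:3]`, Se6 keeps its methyl group and O3, and O3 now bears the former H1. In `[CH2:9]=[CH:1]c1ccc(OC(F)(F)F)cc1`, the new double bond joins C1, which bears the benzene ring and one hydrogen, to C9, now a terminal methylene end. The geometries come from B3LYP-D3(BJ)/def2-SVP; the barriers, electronic energies in the gas phase, count from the reactant at its lowest located minimum. The barrier of this step: 18.3 kcal/mol at B3LYP-D3(BJ)/def2-SVP; 20.4 kcal/mol at B3LYP-D3(BJ)/def2-TZVP; the move, +2.1 kcal/mol. The class's own record, 35 steps computed alike: a median move of +2.8 kcal/mol, eight of ten from +1.9 kcal/mol to +3.3 kcal/mol: this step lies inside that span. For a next step of this class computed alike: add the class's median to the barrier at B3LYP-D3(BJ)/def2-SVP and allow for 0.9 kcal/mol: in eight of ten or more of these steps the sum lay that near the barrier at B3LYP-D3(BJ)/def2-TZVP. For this step the sum is 21.1 kcal/mol and the barrier at B3LYP-D3(BJ)/def2-TZVP 20.4 kcal/mol: 0.7 kcal/mol apart, within the allowance; with nothing added the two barriers lie 2.1 kcal/mol apart; this step is itself among the 35 steps counted.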